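`C[C:2](=[O:9])[CH-:5][N+:6]#[C:3]c1ccccn1>>C[c:2]1[o:9][c:3](-c2ccccn2)[n:6][cH:5]1`

`C[C:2](=[O:9])[CH-:5][N+:6]#[C:3]C1OCCO1>>C[c:2]1[o:9][c:3](C2OCCO2)[n:6][cH:5]1`

Each of the two reactions drawn here, read from left to right, is a ring closure of a C-acyl nitrile ylide to an oxazole.

The single change between the two structures is the group on C3: a pyridine ring joined through the carbon next to its ring nitrogen in the 2-pyridyl member, and a five-membered ring of three carbons and two oxygens, joined through the carbon between those oxygens, in the 1,3-dioxolan-2-yl member. C3 is a reacting atom, so the changed group sits directly on an atom that gains a bond.

The rest of the reactant is common to both members. A methyl group stands on the carbonyl carbon C2, which carries the carbonyl oxygen O9 and is joined to C5. C5 bears one hydrogen and the formal negative charge; it is joined to N6, which bears the formal positive charge and is triple-bonded to C3. The new bond C3-O9 forms and closes a five-membered ring of C2, O9, C3, N6 and C5. No drawn bond breaks. C2-O9 drops to a single bond, C5-C2 rises to a double bond, and C3-N6 drops to a double bond. Each product is a neutral oxazole with the methyl group on C2, a hydrogen on C5 and the changed group on C3.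

A gap is called only where it is larger than 1.0 kcal/mol; all barriers here are electronic energies from one level, B3LYP-D3(BJ)/def2-SVP; the two barriers have the same kind of zero: the reactant at its lowest located minimum; the energies in both media rest on the geometries optimised in the gas phase.

In the gas phase the barrier is 1.1 kcal/mol for the 2-pyridyl member and 2.4 kcal/mol for the 1,3-dioxolan-2-yl member, a gap of 1.3 kcal/mol with the 2-pyridyl member as the lower.

The 2-pyridyl member's barrier stands at 2.5 kcal/mol and the 1,3-dioxolan-2-yl member's at 3.2 kcal/mol in a conductor-like polarizable continuum model of acetonitrile: 0.7 kcal/mol apart, and so too close to call.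

From the gas phase to the conductor-like model of acetonitrile the 2-pyridyl member's barrier moves by +1.4 kcal/mol and the 1,3-dioxolan-2-yl member's by +0.8 kcal/mol; with its sign, as the 1,3-dioxolan-2-yl member's barrier less the 2-pyridyl member's, the gap reads +1.3 kcal/mol and then +0.7 kcal/mol: a move of 0.6 kcal/mol.

For the 39 pairs counted in this class, which 40 reactions make up, barriers move by 1.4 kcal/mol in the median, gaps by 0.5 kcal/mol, each taken without its sign; in eight of ten pairs the gap moves by 1.1 kcal/mol at most; where the gap is called in the gas phase, in 22 pairs, the order holds in the conductor-like model of acetonitrile in 14, turns in none and is too close to call in 8; the count takes in this pair too.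

Turning to a further pair of the class, the gap in the gas phase carries over to the conductor-like model of acetonitrile as it is, within 1.1 kcal/mol in eight cases of ten; a single barrier is another matter: its median move, 1.4 kcal/mol, is at least twice the gap's, 0.5 kcal/mol; these numbers are on the change of medium alone, not on how true the continuum model is.

The gap of this pair moves by 0.6 kcal/mol, which lies within the 1.1 kcal/mol that covers eight cases of ten; and the order that is called in the gas phase cannot be called in the conductor-like model of acetonitrile.

How often such an estimate holds was counted on some computed cases of the class; for further cases it may hold less often.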